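Look at the two molecules with me, and start where the forecaster started. The forecaster thought of an addition joined to an acyl shift, all in a single event. Here is the step as drawn: `[C:2](=[NH:1])=[CH2:5].CC[C:6](=O)[NH:3]C>>[H]/[N:1]=[C:2](/[CH2:5][C:6](=O)CC)[NH:3]C`. To have names, partner A is `CC[C:6](=O)[NH:3]C`, which bears N3 and C6, and partner B is `[CH2:5]=[C:2]=[NH:1]`, which bears N1, C2 and C5. What can you read off the drawing? The new bonds are C5-C6, which forms, and N3-C2, which forms as well. The amide bond N3-C6 breaks. The reacting atoms N3, C2, C5 and C6 make a ring of four atoms at the transition state, and the hydrogen on N3 stays on N3.

How did the forecaster get from there to a barrier? The forecaster reasoned that a ring of this size would give the orbitals poor overlap. It reasoned that no proton relay could help, since the hydrogen on N3 does not move. The forecaster judged the polarity of the cumulated partner to be suitable for both new bonds. It thought the amide nitrogen would be a weak nucleophile, because its lone pair was assumed to be shared with the carbonyl group. The carbonyl carbon was expected to be a weak electrophile on the same grounds. The forecaster argued that cutting an amide bond with nothing to steady the charges should cost a great deal of energy.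

And the geometry? The forecaster pictured the nitrogen bonding to the central carbon ahead of the carbon-carbon bond. It expected the carbon-carbon contact to be still long at the saddle point. The amide bond was expected to be stretched only a little there, since the forecaster thought the acyl shift would just be starting. With the new bonds partly made and the old one partly cut, the forecaster concluded that the transition state should lie midway.

Now to the calculation, geometry before energy. Where does the carbon-carbon contact stand? The optimised saddle point has C5-C6 measuring 2.29 Å at the transition state, against C5-C6 measuring 1.53 Å at the product end of the path. The blind forecast of 2.25 Å for C5-C6 at the transition state was 0.04 Å too short, which counts as a hit. What about the amide bond? It starts with N3-C6 measuring 1.37 Å at the reactant end of the path, and the saddle point shows N3-C6 measuring 1.61 Å at the transition state. On this second distance, the forecast of 1.55 Å for N3-C6 was 0.06 Å too short, which counts as a hit. For the remaining bond of the three you can note that N3-C2 at the transition state, 1.54 Å, is shorter than N3-C6, 1.61 Å.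

How far has each bond come? A word on the bookkeeping: the charges are IAO charges and the bond orders are of Wiberg's kind, in the IAO basis, at B3LYP-D3(BJ)/def2-SVP. By that count N3-C2 has covered 69% of the way to its product bond order at the transition state, while C5-C6 has covered 31% of the way to its product bond order. For the amide bond, N3-C6 has covered 42% of the way to its product bond order. In the calculation on average the three forming and breaking bonds stand at 47% of their change in bond order. As to where on the path the saddle point lies, the blind forecast that the transition state would be central holds: the transition state is central.

Which motion carries the system over the top? The structure has a single imaginary frequency of 272i cm-1, and of the stretching of the three forming and breaking bonds in the imaginary mode, C5-C6 makes up 82%.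

That leaves the height. The convention comes once: the level is ωB97M-V/def2-TZVP//B3LYP-D3(BJ)/def2-SVP in the gas phase and the energies are given in electronic energy, unless something else is named; a barrier is counted from the complex of the two partners. What does it cost to bend the two molecules into shape? At the geometry level, the 26.5 kcal/mol of electronic energy to distort partner A, the 47.6 kcal/mol of electronic energy to distort partner B and the electronic interaction energy of -40.3 kcal/mol between them add up to the barrier of 33.8 kcal/mol in electronic energy above the separated molecules at B3LYP-D3(BJ)/def2-SVP in the gas phase. From the complex, the computed climb comes out as a barrier of 42.2 kcal/mol in electronic energy above the complex of the two partners at ωB97M-V/def2-TZVP//B3LYP-D3(BJ)/def2-SVP in the gas phase. For the height itself, the blind forecast of 34.0 kcal/mol for the barrier in electronic energy above the complex of the two partners at ωB97M-V/def2-TZVP//B3LYP-D3(BJ)/def2-SVP in the gas phase was 8.2 kcal/mol too low.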